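Let us start with what we can read off the board. Our diene is `C/[CH:9]=[CH:6]/[CH:1]=[CH2:4]`, and its two ends differ: C9 carries a methyl group, while C4 is a bare methylene end. Our imine is `C/[N:7]=[CH:5]/C1OCCO1`: C5 carries a cyclic acetal, and N7 carries a methyl group. C5-N7 drops to a single bond in the product, C4-C1 and C6-C9 each drop to a single bond, and C1-C6 rises to a double bond.

There are two ways to join these ends. We draw the meta connection as `C/[CH:9]=[CH:6]/[CH:1]=[CH2:4].C/[N:7]=[CH:5]/C1OCCO1>>C[C@H:9]1[CH:6]=[CH:1][CH2:4][C@H:5](C2OCCO2)[N:7]1C`: C4-C5 forms and C9-N7 forms. We draw the ortho connection as `C/[CH:9]=[CH:6]/[CH:1]=[CH2:4].C/[N:7]=[CH:5]/C1OCCO1>>C[C@H:9]1[CH:6]=[CH:1][CH2:4][N:7](C)[C@H:5]1C1OCCO1`: C9-C5 forms and C4-N7 forms. Each connection then goes by two names, exo and endo, with the same bonds made under both names. That gives us four paths and four products: exo meta leads to `C[C@H]1C=CC[C@H](C2OCCO2)N1C`, endo meta to `C[C@@H]1C=CC[C@H](C2OCCO2)N1C`, exo ortho to `C[C@H]1C=CCN(C)[C@@H]1C1OCCO1` and endo ortho to `C[C@H]1C=CCN(C)[C@H]1C1OCCO1`. On all four, the reacting atoms form a ring of six atoms at the transition state.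

Here we can ask what one would expect from the structures alone. The forecaster reasoned that the methyl group on C9 would push the largest diene orbital density to C4. It reasoned that nitrogen would hold its electrons tightly and that C5 would be the electrophilic atom of the imine. The forecaster reasoned that the meta paths would pair C4 with C5 and bring the polarized ends together. The forecaster argued that the ortho paths would force C9 onto C5 and would leave the pairing of C4 with C5 unused. Both effects should place the meta transition states below the ortho ones. The forecaster judged that the acetal would bring no stabilizing overlap with the diene in the endo position and would only be a cost there. Exo should then lie below endo in each pair. The forecaster expected that the barriers would rise from exo meta through endo meta and exo ortho to endo ortho.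

The setting, unless another is named: electronic energy, ωB97M-V/def2-TZVP//B3LYP-D3(BJ)/def2-SVP, the gas phase, with a barrier measured from the separated molecules. The blind forecast that the barriers would rise in the order the exo meta path, the endo meta path, the exo ortho path and the endo ortho path does not hold: in rising order of the barrier in electronic energy above the separated molecules at ωB97M-V/def2-TZVP//B3LYP-D3(BJ)/def2-SVP in the gas phase: the exo meta path, 19.7 kcal/mol; the exo ortho path, 22.3 kcal/mol; the endo meta path, 24.0 kcal/mol; the endo ortho path, 26.4 kcal/mol.

Let us put the two exo paths side by side, the pair that differs in connection alone. The barrier in electronic energy above the separated molecules at ωB97M-V/def2-TZVP//B3LYP-D3(BJ)/def2-SVP in the gas phase of the exo ortho path lies 2.6 kcal/mol above that of the exo meta path. Within this pair, the exo meta path is favoured over the exo ortho path, of the paths computed. Now we bring in the meta pair. The barrier in electronic energy above the separated molecules at ωB97M-V/def2-TZVP//B3LYP-D3(BJ)/def2-SVP in the gas phase of the exo meta path lies 4.3 kcal/mol below that of the endo meta path. Across all four paths we have a range of 6.7 kcal/mol between the lowest and the highest value of the barrier in electronic energy above the separated molecules at ωB97M-V/def2-TZVP//B3LYP-D3(BJ)/def2-SVP in the gas phase in the series.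

Now we go to the transition states and the new bonds in each. Bond orders are Wiberg bond orders in the IAO basis, at B3LYP-D3(BJ)/def2-SVP. We take the paths in turn, and the exo meta one comes up now. C4-C5 stands at 38% of its change in bond order at the transition state of the exo meta path, and C9-N7 stands at 39% of its change in bond order. We note that C9-N7 and C4-C5 are about equally far along at the transition state of the exo meta path, and that the transition state of the exo meta path is early.

Next on the board comes the ortho connection with its other pair of new bonds, on the endo side. C9-C5 stands at 41% of its change in bond order at the transition state of the endo ortho path, and C4-N7 stands at 39% of its change in bond order. Here C9-C5 and C4-N7 are about equally far along at the transition state of the endo ortho path, and the transition state of the endo ortho path is central.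

We return to the meta bonds, this time on the endo side. C4-C5 stands at 44% of its change in bond order at the transition state of the endo meta path, and C9-N7 stands at 35% of its change in bond order. Taking the pair of them, on average the two forming bonds stand at 40% of their change in bond order, and the transition state of the endo meta path is early.

That leaves the ortho bonds on the exo side. C9-C5 stands at 34% of its change in bond order at the transition state of the exo ortho path, and C4-N7 stands at 43% of its change in bond order. Taking this pair too, on average the two forming bonds stand at 39% of their change in bond order, and the transition state of the exo ortho path is early.

How evenly do the two new bonds grow on each path? Setting the four side by side, in rising order of the synchronicity at the transition state: the exo ortho path, 0.88, and the endo meta path, 0.89, about the same; the endo ortho path, 0.98, and the exo meta path, 0.98, about the same.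

Now we turn from the saddle points to the products. The exo pair has a reaction energy on the exo meta path of -34.2 kcal/mol in electronic energy between the separate, relaxed molecules of the two sides at ωB97M-V/def2-TZVP//B3LYP-D3(BJ)/def2-SVP in the gas phase and a reaction energy on the exo ortho path of -34.3 kcal/mol in electronic energy between the separate, relaxed molecules of the two sides at ωB97M-V/def2-TZVP//B3LYP-D3(BJ)/def2-SVP in the gas phase. The endo pair has a reaction energy on the endo meta path of -33.5 kcal/mol in electronic energy between the separate, relaxed molecules of the two sides at ωB97M-V/def2-TZVP//B3LYP-D3(BJ)/def2-SVP in the gas phase and a reaction energy on the endo ortho path of -32.9 kcal/mol in electronic energy between the separate, relaxed molecules of the two sides at ωB97M-V/def2-TZVP//B3LYP-D3(BJ)/def2-SVP in the gas phase.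

To close, we write up the barriers from the method that gave the geometries. The exo paths show a 12.0 kcal/mol barrier in electronic energy above the separated molecules at B3LYP-D3(BJ)/def2-SVP in the gas phase on the exo meta path and a 14.3 kcal/mol barrier in electronic energy above the separated molecules at B3LYP-D3(BJ)/def2-SVP in the gas phase on the exo ortho path. The endo paths show a 16.7 kcal/mol barrier in electronic energy above the separated molecules at B3LYP-D3(BJ)/def2-SVP in the gas phase on the endo meta path and an 18.9 kcal/mol barrier in electronic energy above the separated molecules at B3LYP-D3(BJ)/def2-SVP in the gas phase on the endo ortho path.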